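I begin with the drawing: `N1(c2ncnc3c2cc(c(O[C@@H]2CCOC2)c3)NC(=O)/[CH:1]=[CH:7]/CCC)c2ccccc2CCC1.[cH:2]1[cH:4]o[cH:3][cH:9]1>>c1c2c(cc(O[C@H]3COCC3)c1NC(=O)[C@H:1]1[C@H:4]3O[C@H:3]([CH:9]=[CH:2]3)[C@@H:7]1CCC)ncnc2N1CCCc2c1cccc2`. C7 carries a propyl chain. C1 carries the amide carbonyl. The amide nitrogen sits on a large fused ring system. In the furan, C3 and C4 are the carbons joined to the oxygen, and C9 and C2 lie between them.

I commit to the bond changes. Two bonds form: C7-C3 and C1-C4. C7-C1 drops to a single bond. C9-C2 becomes a double bond. C3-C9 and C2-C4 drop to single bonds. In the product the oxygen bridges C3 and C4.

The drawing shows a Diels-Alder reaction.

The forecaster was shown the drawings, the bonds that change, the method and what was asked, but no number. The forecaster reasoned that the furan would be a poor diene because it would have to give up ring stabilisation. It reasoned that nitrogen donation into the carbonyl would weaken the amide's pull on the alkene. The forecaster thought the propyl group on C7 would raise the barrier further. The forecaster argued that electronic energy would carry no thermal or entropic penalty. It reasoned that the large substrate could offer dispersion contact to the furan, and that this would lower its figure.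

For the geometry, the forecaster reasoned that the carbonyl would polarise the alkene. It expected C7 to be the electrophilic end with the larger acceptor orbital coefficient. The forecaster reasoned that this would favour earlier bonding between C7 and C3, and that C1-C4 should be the longer bond. It expected the propyl group on C7 to reduce that difference. OrbMol v2 (a neural network potential) yielded the structures and energies. The potential was built to copy ωB97M-V with def2-TZVPD. Energies and geometries both carry a correction from a small network trained on similar steps at the potential's target DFT level.

Now I go to the transition state. The optimised structure has 1.99 Å for C7-C3 and 2.23 Å for C1-C4 in the transition structure. The forecast of 2.10 Å for C7-C3 is 0.11 Å longer than the calculated value. The guess of 2.30 Å for C1-C4 is 0.07 Å longer than the calculated value. I set beside these C7-C3 measuring 1.56 Å in the path's last minimum and C1-C4 measuring 1.57 Å at the product end of the path.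

How far has each bond changed? Charges and Wiberg bond orders were computed with GFN2-xTB. The two new bonds show a C7-C3 bond order of 0.45 at the saddle point and a C1-C4 bond order of 0.31. The alkene bond shows a C7-C1 bond order of 1.41. Inside the furan ring I read a C3-C9 bond order of 1.27, a C9-C2 bond order of 1.55 and a C2-C4 bond order of 1.33.

Which partner gives up electrons? The furan has given up electron density at the transition state, and the substrate has taken up electron density at the transition state.

Now I need energies. Values are gas-phase electronic energy, measured from the separated molecules. I write down a 23.3 kcal/mol barrier. The blind forecast of 21.0 kcal/mol for the barrier lies 2.3 kcal/mol under the calculated value. One initial conformer lies behind the barrier.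

What about the two sides of the step? The computation yields a -8.3 kcal/mol reaction energy, between the separate, relaxed molecules of both sides. The carbonyl group on the alkene lies away from the diene (exo), and the other approach is not told here.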